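Which bonds does the step `O=c1o[cH:1][cH:4][cH:6][cH:7]1.CS[CH:9]=[CH2:8]>>CS[C@H:9]1[C@@H:7]2C(=O)O[C@@H:1]([CH:4]=[CH:6]2)[CH2:8]1` make, which does it alter, and what stands at the reacting atoms? As drawn, from left to right, this step is a Diels-Alder reaction of a 2-pyrone with an alkene. C7-C9 and C1-C8 have to be made, and no pair of atoms comes apart. On the left stand the pyrone, whose ring holds an oxygen with a carbonyl group beside it, and the alkene, methyl vinyl sulfide. In the alkene, C9-C8 drops to a single bond. In the pyrone, C4-C1 drops to a single bond, C7-C6 drops to a single bond, and C6-C4 rises to a double bond. C9 carries the methylthio group and one hydrogen, while C8 is a methylene end with two hydrogens. C7 carries one hydrogen and is bonded to the carbonyl carbon; C1 carries one hydrogen and is bonded to the ring oxygen. The product is a bridged bicyclic lactone with C1 and C7 as its bridgeheads, joined by three bridges: C4 and C6, C8 and C9, and the ring oxygen with the carbonyl carbon. C1, C7 and C9 are drawn as stereocentres. Only the level of the energy changes: the geometries are those of B3LYP-D3(BJ)/def2-SVP; electronic energies in the gas phase are used throughout; a reaction energy is the difference between the separate, relaxed molecules of the two sides. From B3LYP-D3(BJ)/def2-SVP to ωB97M-V/def2-TZVP this step's reaction energy goes from -26.0 kcal/mol to -30.6 kcal/mol, a shift of -4.6 kcal/mol. For this class (317 counted steps), the same change of level shifts the reaction energy by -5.2 kcal/mol in the median, by -6.4 kcal/mol to -4.2 kcal/mol in eight of ten; among those counted, this step lies inside that span. For a further step of this class, the estimate of the reaction energy at ωB97M-V/def2-TZVP is the value at B3LYP-D3(BJ)/def2-SVP less 5.2 kcal/mol, usually to within 1.2 kcal/mol, as far as that span reaches from the median; the margin tells how well the one level can stand in for the other in this class, not how accurate either is. On this step: -26.0 kcal/mol less 5.2 kcal/mol gives -31.2 kcal/mol; the calculation at ωB97M-V/def2-TZVP has -30.6 kcal/mol; the difference, 0.6 kcal/mol, is inside the margin.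

How often such an estimate holds was counted on some computed cases of the class; for further cases it may hold less often.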